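The bonds on our board are those of `C[CH:8]([NH:1][CH:7]1CC1)[CH2:4]O>>C/[CH:8]=[NH+:1]\[C-:7]1CC1.O[CH3:4]`: C4-H7 forms, C7-H7 breaks, C8-C4 breaks, and C8-N1 rises to a double bond. Let us read that slowly. In `C[CH:8]([CH2:4]O)[NH:1][CH:7]1CC1`, C8 carries a methyl group, the nitrogen N1 and the carbon C4, which bears the hydroxyl group, while N1 also joins C8 to C7, a carbon of a three-membered ring. H7 starts on C7 and ends on C4. C4 and its oxygen leave as `CO`, now carrying H7. What remains is `C/[CH:8]=[NH+:1]\[C-:7]1CC1`, with a positive formal charge on N1, a negative one on C7, and the three-membered ring still closed.

We have one saddle point for all of this, with a minimum on each side. These three geometries were optimised at B3LYP-D3(BJ)/def2-SVP in gas phase, and each other level is a single point on those geometries. Two questions stand open. How high is the barrier for this step? And how far does that number differ from level to level? What follows is electronic energy at B3LYP-D3(BJ)/def2-SVP in the gas phase wherever nothing else is named, with each barrier counted from the minimum at the reactant end of the path.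

We go through the other levels one at a time, and we begin with the one that keeps the basis set of the geometry's own level. Set against B3LYP-D3(BJ)/def2-SVP, B3LYP/def2-SVP//B3LYP-D3(BJ)/def2-SVP moves the barrier, counted from the minimum at the reactant end of the path, by 0.3 kcal/mol, which counts as about the same, both in electronic energy in the gas phase. Now we leave that basis set for the second name on the board. Set against B3LYP-D3(BJ)/def2-SVP, M06-2X/def2-TZVP//B3LYP-D3(BJ)/def2-SVP raises the barrier, counted from the minimum at the reactant end of the path, by 7.8 kcal/mol, both in electronic energy in the gas phase. The third name stands on that new basis set as well. Set against B3LYP-D3(BJ)/def2-SVP, ωB97M-V/def2-TZVP//B3LYP-D3(BJ)/def2-SVP raises the barrier, counted from the minimum at the reactant end of the path, by 8.5 kcal/mol, both in electronic energy in the gas phase.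

With the shifts written down, we turn to the barriers themselves, in the same order. For the reference we write a barrier of 83.5 kcal/mol in electronic energy above the minimum at the reactant end of the path at B3LYP-D3(BJ)/def2-SVP in the gas phase. Beside it goes a barrier of 83.8 kcal/mol in electronic energy above the minimum at the reactant end of the path at B3LYP/def2-SVP//B3LYP-D3(BJ)/def2-SVP in the gas phase. Our second name carries a barrier of 91.3 kcal/mol in electronic energy above the minimum at the reactant end of the path at M06-2X/def2-TZVP//B3LYP-D3(BJ)/def2-SVP in the gas phase. Our third carries a barrier of 92.0 kcal/mol in electronic energy above the minimum at the reactant end of the path at ωB97M-V/def2-TZVP//B3LYP-D3(BJ)/def2-SVP in the gas phase.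

One further quantity belongs on the board: what separates the minimum at one end of the path from the minimum at the other. The reference entry is a reaction energy of 48.2 kcal/mol in electronic energy between the minima at the two ends of the path at B3LYP-D3(BJ)/def2-SVP in the gas phase. Next to it we note a reaction energy of 46.8 kcal/mol in electronic energy between the minima at the two ends of the path at B3LYP/def2-SVP//B3LYP-D3(BJ)/def2-SVP in the gas phase. Then comes a reaction energy of 56.2 kcal/mol in electronic energy between the minima at the two ends of the path at M06-2X/def2-TZVP//B3LYP-D3(BJ)/def2-SVP in the gas phase. The final entry is a reaction energy of 58.2 kcal/mol in electronic energy between the minima at the two ends of the path at ωB97M-V/def2-TZVP//B3LYP-D3(BJ)/def2-SVP in the gas phase.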